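`C/[N+:1]([CH2-:5])=[CH:3]\[C:7](C)=O.C[C:2]#[C:9]CC#N`

Bonds to make here are C3-C9 and C5-C2, and no bond breaks outright in the drawing: `C/[N+:1]([CH2-:5])=[CH:3]\[C:7](C)=O.C[C:2]#[C:9]CC#N>>C[N:1]1[CH2:5][C:2](C)=[C:9](CC#N)[C@@H:3]1[C:7](C)=O`. The step drawn here, read from left to right, is a 1,3-dipolar cycloaddition of an azomethine ylide to an alkyne. The ylide `[CH2-:5]/[N+:1](C)=[CH:3]/[C:7](C)=O` has its reacting ends at C3 and C5, with N1 between them. N1 carries a methyl group and the formal positive charge, and C5 is a methylene end with the formal negative charge. C3 is double-bonded to N1 and carries one hydrogen and an acetyl group, attached through its carbonyl carbon C7. The alkyne `C[C:2]#[C:9]CC#N` is unsymmetrical: C2 carries a methyl group, C9 a cyanomethyl group. C3-C9 joins the acetyl-bearing carbon to the cyanomethyl-bearing alkyne carbon, and C5-C2 joins the methylene end to the methyl-bearing alkyne carbon. C9-C2, a triple bond in the alkyne, is a double bond in the product `C[C:7](=O)[C@H:3]1[C:9](CC#N)=[C:2](C)[CH2:5][N:1]1C`. N1 and C3 are singly bonded there, and N1 is a neutral amine nitrogen. The product ring has five members: N1, C5, C2, C9 and C3. C3 is drawn as a stereocentre in the product, with one configuration given. Every barrier is taken from the separated molecules; barriers are told in electronic energy, at B3LYP-D3(BJ)/def2-SVP; the geometries are those optimised in the gas phase, and a solvent model enters by single-point energies on them. From the gas phase to a conductor-like polarizable continuum model of acetonitrile this step's barrier goes from 2.0 kcal/mol to 5.5 kcal/mol, a shift of +3.5 kcal/mol with the change of medium. Taking the 142 counted steps of the class together, the median shift of the barrier is +2.6 kcal/mol; eight of ten lie between +1.8 kcal/mol and +3.2 kcal/mol; this step is one of the counted; it lies above that span. For a further step that belongs to this class, to get the barrier in the conductor-like model of acetonitrile, add 2.6 kcal/mol to the one in the gas phase, plus or minus 0.8 kcal/mol, the farthest that the span runs from its median; the margin speaks of the shift alone and leaves open whether the continuum model is right. On the present step 2.0 kcal/mol plus 2.6 kcal/mol comes out at 4.6 kcal/mol; in the conductor-like model of acetonitrile the calculation finds 5.5 kcal/mol; the gap, 0.9 kcal/mol, lies outside the margin; without the 2.6 kcal/mol of the rule the gap is 3.5 kcal/mol.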